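Note to self on one step, kept for calibration. The forecaster could see the structures, the bonds that change, the level and the medium; it could see no number of the calculation. Here is the reaction as drawn: `CC(=O)[N-:1][N+:3](C)=[CH2:8].CO/[CH:5]=[CH:2]/C>>CO[C@H:5]1[N:1](C(C)=O)[N:3](C)[CH2:8][C@@H:2]1C`. The step drawn here, read from left to right, is a 1,3-dipolar cycloaddition of an azomethine imine to an alkene. Partner A is `[CH2:8]=[N+:3](C)[N-:1]C(C)=O`, which bears N1, N3 and C8, and partner B is `C/[CH:2]=[CH:5]/OC`, which bears C2 and C5.

Reading the drawing first. In partner A, N1 carries the acetyl group and the formal negative charge. The formal positive charge sits on N3, which also bears a methyl group and is double bonded to the methylene end C8. In partner B, C5 carries the methoxy group, C2 carries the methyl group, and a double bond joins the two. Two bonds form, C8-C2 and N1-C5. C8-N3 drops to a single bond, and C2-C5 drops to a single bond. The product as drawn holds a five-membered ring with its two nitrogens adjacent.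

Now the forecaster's line of thought. The forecaster reasoned that the methoxy oxygen would push electron density onto C2 and make it the nucleophilic end of partner B. It thought C5 would be the carbon able to carry positive character. The forecaster argued that the acetyl group would draw density from N1 and leave C8 as the strongly electrophilic site. The attack of C2 on C8 should therefore be the main interaction at the transition state. The forecaster concluded that C8-C2 would be clearly the shorter of the two forming bonds, and it expected N1-C5 to trail behind. The forecaster judged that this pairing should give a lower barrier than an unactivated alkene would. It also reasoned that the mild nucleophilicity of partner B and the distortion of both partners would still cost energy. It pictured a transition state of central character along the reaction coordinate.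

On to the calculation. Along the computed path, the path runs in one stage. This is the exo transition state. Endo and exo go by the alkene's methyl group here, and not by its ether group. How long are the two forming bonds there? The optimised structure has a C8-C2 distance of 2.13 Å at the transition state. The forecast of 2.15 Å for C8-C2 is 0.02 Å longer than the calculated value and counts as a hit. The bond at the nitrogen end comes with an N1-C5 distance of 2.43 Å. Turning to N1-C5, the forecast of 2.50 Å for N1-C5 is 0.07 Å longer than the calculated value and counts as a hit. For scale, the path ends with a C8-C2 distance of 1.53 Å at the product end of the path and an N1-C5 distance of 1.45 Å.

Next, the bonding. Bond orders are Wiberg bond orders in the IAO basis and charges are IAO charges, at B3LYP-D3(BJ)/def2-SVP. The two forming bonds carry a C8-C2 bond order of 0.41 at the transition state and an N1-C5 bond order of 0.21. Of the two bonds drawn double on the left, the calculation assigns a C8-N3 bond order of 1.39 and a C2-C5 bond order of 1.45. How far does that take each forming bond? C8-C2 has covered 40% of the way to its product bond order. N1-C5 has covered 21% of the way to its product bond order. On average the two forming bonds stand at 30% of their change in bond order. The same structure has a synchronicity of 0.69 at the transition state. On the look of the transition state, the blind forecast that the transition state would be central does not hold: this is an early transition state.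

Now the energetics. Energies are given in electronic energy at ωB97M-V/def2-TZVP//B3LYP-D3(BJ)/def2-SVP in the gas phase and a barrier is counted from the separated molecules, unless something else is named. Overall, the step has a reaction energy of -52.5 kcal/mol between the separate, relaxed molecules of the two sides, in electronic energy at ωB97M-V/def2-TZVP//B3LYP-D3(BJ)/def2-SVP in the gas phase. The medium gets a quick check. At B3LYP-D3(BJ)/def2-SVP, in electronic energy, a conductor-like polarizable continuum model of acetonitrile in place of the gas phase raises the barrier, counted from the separated molecules, by 1.1 kcal/mol. At B3LYP-D3(BJ)/def2-SVP, in electronic energy, a conductor-like polarizable continuum model of toluene in place of the gas phase moves the barrier, counted from the separated molecules, by 0.6 kcal/mol: the two values count as about the same. Now the height of the barrier. Level after level on the same structures (the saddle point and the minima on both sides, from B3LYP-D3(BJ)/def2-SVP), the barrier in electronic energy above the separated molecules in the gas phase reads 5.3 kcal/mol at B3LYP-D3(BJ)/def2-SVP, 11.6 kcal/mol at M06-2X/def2-TZVP, 4.5 kcal/mol at PBE0-D3(BJ)/def2-SVP, 11.3 kcal/mol at ωB97X-D/def2-TZVP and 10.8 kcal/mol at ωB97M-V/def2-TZVP. As for that height, the blind forecast of 17.0 kcal/mol for the barrier in electronic energy above the separated molecules at ωB97M-V/def2-TZVP//B3LYP-D3(BJ)/def2-SVP in the gas phase lies 6.2 kcal/mol over the calculated value.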